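Where did the forecaster begin on seeing these structures? Start where it started, with the step as drawn: `O=[C:8]1[CH2:1][C:6](c2ccccc2F)=[C:4](C(F)(F)F)[CH2:5][O:7]1>>O=[C:8]=[O:7].Fc1ccccc1[C:6](=[CH2:1])[C:4](C(F)(F)F)=[CH2:5]`. As drawn, from left to right, this step is a retro-hetero-Diels-Alder loss of carbon dioxide from a 3,6-dihydro-2-pyranone to a diene.

You can read the ring off the left side: six atoms, O7, C8, C1, C6, C4 and C5. The ortho-fluorophenyl group stands on C6 and the trifluoromethyl group on C4. Two bonds break, C1-C8 and C5-O7. C1-C6, C4-C5 and O7-C8 each rise to a double bond, and C6-C4 drops to a single bond.

The forecaster thought of bond breaking: with no bond to form, the barrier would be paid for by the two broken sigma bonds. It reasoned that the new carbon-oxygen pi bond and the conjugation in the diene would repay part of that bill. It expected that repayment to offset the breaking only in part. It guessed a barrier from that balance.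

And the two breaking bonds, how far would each stretch? The forecaster reasoned, probably mistakenly, that the ortho-fluorophenyl group on C6 would stabilise electron density or radical character on the C1-C6 fragment as C1-C8 stretched; C6 would be the middle carbon of an allyl unit, whose charge or radical sits mainly on the ends, C1 and C4. It expected C1-C8 to be the more advanced bond. The forecaster thought the trifluoromethyl group on C4 would discourage cation-like character at C5. It argued that the carbon-oxygen bond would be the stronger one, so C5-O7 should lag. It expected both bonds to be stretched at the saddle point, with C1-C8 the longer of the two.

What of the look of the transition state? The forecaster reasoned that carbon dioxide and the conjugated diene would both be stabilised fragments. It concluded that the transition state should be central.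

Now open the calculation, and take C1-C8 to begin with. The optimised structures have a C1-C8 distance of 1.52 Å at the reactant end of the path and a C1-C8 distance of 1.77 Å at the transition state. The forecast of 2.25 Å for C1-C8 is 0.48 Å longer than the calculated value.

What about the carbon-oxygen bond? For that bond you find a C5-O7 distance of 1.42 Å at the reactant end of the path and a C5-O7 distance of 2.17 Å at the transition state. The forecast of 2.00 Å for C5-O7 is 0.17 Å shorter than the calculated value.

Lengths are one measure, and you need a second. By bond order is meant the Wiberg bond order in the IAO basis, by charge the IAO charge, at B3LYP-D3(BJ)/def2-SVP. The saddle point has a C1-C8 bond order of 0.61 at the transition state and a C5-O7 bond order of 0.28. Around the ring, the same structure has a C1-C6 bond order of 1.28, a C4-C5 bond order of 1.50 and an O7-C8 bond order of 1.52. The remaining ring bond has a C6-C4 bond order of 1.31.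

How far has each breaking bond come? C1-C8 has covered 37% of the way to its product bond order, and C5-O7 has covered 70% of the way to its product bond order. On average the two breaking bonds stand at 53% of their change in bond order. C5-O7 is further along than C1-C8 at the transition state. The blind forecast that C1-C8 would be the more advanced and the longer bond does not hold. The path has a single stage. The blind forecast that the transition state would be central holds: the transition state is central.

That leaves the energy, so fix the terms. Unless something else is named, an energy here is an electronic energy at PBE0-D3(BJ)/def2-TZVP on geometries from B3LYP-D3(BJ)/def2-SVP in the gas phase, and a barrier is counted from the reactant at its lowest located minimum. For the two ends of the step, the calculation has a 5.1 kcal/mol reaction energy in electronic energy between the separate, relaxed molecules of the two sides at PBE0-D3(BJ)/def2-TZVP//B3LYP-D3(BJ)/def2-SVP in the gas phase.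

What does a continuum medium do to the barrier? Going from the gas phase to a conductor-like polarizable continuum model of acetonitrile at B3LYP-D3(BJ)/def2-SVP, in electronic energy, lowers the barrier, counted from the reactant at its lowest located minimum, by 1.3 kcal/mol. Going from the gas phase to the SMD (solvation model based on density) continuum model of toluene at B3LYP-D3(BJ)/def2-SVP, in electronic energy, moves the barrier, counted from the reactant at its lowest located minimum, by 0.1 kcal/mol, which counts as about the same.

And how high is the barrier across the methods? With the saddle point and the minima on both sides kept as optimised at B3LYP-D3(BJ)/def2-SVP, the barrier in electronic energy above the reactant at its lowest located minimum in the gas phase comes to 40.3 kcal/mol at B3LYP-D3(BJ)/def2-SVP, 48.9 kcal/mol at M06-2X/6-31G(d), 47.5 kcal/mol at M06-2X/def2-TZVP, 45.8 kcal/mol at ωB97M-V/def2-TZVP and 43.5 kcal/mol at PBE0-D3(BJ)/def2-TZVP. The blind forecast of 42.0 kcal/mol for the barrier in electronic energy above the reactant at its lowest located minimum at PBE0-D3(BJ)/def2-TZVP//B3LYP-D3(BJ)/def2-SVP in the gas phase lies 1.5 kcal/mol under the calculated value and counts as a hit.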